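`C[N:3]([SiH3:7])[C:5](OC1CC1)=[O:1]`

In the reactant, N3 carries a methyl group and the silyl group with its silicon Si7, and N3 is also bonded to C5. C5 holds the carbonyl oxygen O1 and a further oxygen that bears a cyclopropyl ring. As drawn, the step reads `C[N:3]([SiH3:7])[C:5](OC1CC1)=[O:1]>>C/[N:3]=[C:5](\OC1CC1)[O:1][SiH3:7]`. The step drawn here, read from left to right, is a 1,3-shift of a silyl group from nitrogen to oxygen. The bond Si7-O1 forms and Si7-N3 breaks, while N3-C5 rises to a double bond and C5-O1 drops to a single bond.

The forecaster reasoned that silicon would tolerate a fifth contact. It expected O1 to approach Si7 first and Si7-N3 to lengthen only later, so Si7-O1 should change before Si7-N3. The forecaster judged reactant and product to be close in energy, so the transition state should be central. The forecaster assumed no hidden intermediate, so the path should run in one stage. The forecaster reasoned that the cyclopropyl-bearing oxygen on C5 would make O1 a weaker receiver for silicon, which would push the barrier up. It also thought that the flexible coordination of silicon would offset the cost of bridging N3 and O1, and it guessed a figure for the barrier from that balance.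

The path can now be followed from the reactant end. Energies are given in electronic energy at B3LYP-D3(BJ)/def2-SVP in the gas phase, unless something else is named, and a barrier is counted from the minimum at the reactant end of the path. Throughout, by bond order is meant the Wiberg bond order in the IAO basis. The atom to watch is Si7, with its contacts to O1 and N3. 25% into the stretch of the path in which the bonds change, the electronic energy at B3LYP-D3(BJ)/def2-SVP in the gas phase stands at 9.9 kcal/mol above the minimum at the reactant end of the path; Si7-O1 is 2.18 Å long (bond order 0.19), Si7-N3 is 1.86 Å long (0.71).

Where does the transition state lie? The transition state comes at 51% of the stretch of the path in which the bonds change. The saddle point carries a barrier of 19.6 kcal/mol in electronic energy above the minimum at the reactant end of the path at B3LYP-D3(BJ)/def2-SVP in the gas phase. Beside it stands a barrier of 17.2 kcal/mol in electronic energy above the minimum at the reactant end of the path at ωB97M-V/def2-TZVP//B3LYP-D3(BJ)/def2-SVP in the gas phase. On the height of that saddle point, the blind forecast of 24.0 kcal/mol for the barrier in electronic energy above the minimum at the reactant end of the path at B3LYP-D3(BJ)/def2-SVP in the gas phase lies 4.4 kcal/mol over the calculated value. The blind forecast that the transition state would be central holds: judged by how far the bond changes have come, the transition state is central.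

Do Si7-O1 and Si7-N3 change together or one after the other? Si7-O1 is half changed at 45% of the stretch of the path in which the bonds change, and Si7-N3 is half changed at 52% of that stretch. The blind forecast that Si7-O1 would change before Si7-N3 along the path has the numbers leaning its way: they put Si7-O1 ahead, though not by enough on every measure for a firm call. As for the course of the path as a whole, the forecast that the path would run in one stage holds: the path runs in one stage.

Beyond the saddle point, Si7-O1 and Si7-N3 are read once more. 75% into the stretch of the path in which the bonds change, the electronic energy at B3LYP-D3(BJ)/def2-SVP in the gas phase stands at 16.6 kcal/mol above the minimum at the reactant end of the path; Si7-O1 is 1.79 Å long (bond order 0.61), Si7-N3 is 2.26 Å long (0.25). At 75% of that stretch the path is not yet at its end: the energy there lies 4.1 kcal/mol above the minimum at the product end of the path. The calculation gives a reaction energy of 12.5 kcal/mol in electronic energy between the minima at the two ends of the path at B3LYP-D3(BJ)/def2-SVP in the gas phase. At this level, reactant and product lie further apart in energy than the forecaster had judged.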